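In `[H]/N=[C:5](\C)[CH:9](/[CH:2]=[CH:1]\[NH2:6])[NH2:8]` the carbon C9 carries four different neighbours: a hydrogen, the amino nitrogen N8, the imine carbon C5 and the alkene carbon C2. C5 bears a methyl group and is doubly bonded to a nitrogen that has one hydrogen. On the other side of C9, the alkene C2 and C1 ends in the amino nitrogen N6, and H6 is one of the hydrogens on N6. The products are `[H]/[N:6]=[CH:1]/[CH:2]=[CH:9]\[NH2:8]` and `[H]/N=[CH:5]\C`. Reading the two sides against each other, C5-C9 breaks, N6-H6 breaks and C5-H6 forms. Along the chain that remains, C1-N6 rises to a double bond, C1-C2 drops to a single bond and C2-C9 rises to a double bond. The atoms H6, N6, C1, C2, C9 and C5 can be joined into a ring of six, and N8 stands outside it, attached to C9.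

From these structures the forecaster reasoned that the hydrogen shift and the fragmentation belong to a single cyclic event. It therefore expected one stage and no intermediate. The forecaster argued that the lone pair of the amino group on C9 would support that carbon as the bond to C5 stretches. The cleavage of the carbon-carbon bond was thus expected to run before the loss of the hydrogen from N6. The forecaster thought that the conjugated chain gained in the larger product should offset the sigma bond given up, so that the transition state should lie near the middle of the path. The forecaster judged that a carbon-carbon bond to be broken would keep the barrier up, and that the amino group and the polar donor bond would take something off it.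

Following the path needs two conventions. For the energies, the level is B3LYP-D3(BJ)/def2-SVP in the gas phase and the energies are given in electronic energy, unless something else is named; a barrier is counted from the minimum at the reactant end of the path. For the bonds, bond orders are Wiberg bond orders in the IAO basis.

The point to inspect on the way from the reactant end is the top of the profile, where the three bonds around H6 and C5 can be read side by side: at 49% of the stretch of the path in which the bonds change the electronic energy at B3LYP-D3(BJ)/def2-SVP in the gas phase is 49.9 kcal/mol above the minimum at the reactant end of the path, with C5-H6 at 1.54 Å (bond order 0.31), N6-H6 at 1.18 Å (0.59), C5-C9 at 2.39 Å (0.26). The climb to this point is a barrier in electronic energy above the minimum at the reactant end of the path at B3LYP-D3(BJ)/def2-SVP in the gas phase that comes to 49.9 kcal/mol. A single-point energy on the same geometry yields a barrier in electronic energy above the minimum at the reactant end of the path at ωB97M-V/def2-TZVP//B3LYP-D3(BJ)/def2-SVP in the gas phase that comes to 58.5 kcal/mol. On the height of the climb, the blind forecast of 34.0 kcal/mol for the barrier in electronic energy above the minimum at the reactant end of the path at B3LYP-D3(BJ)/def2-SVP in the gas phase was 15.9 kcal/mol too low.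

Where this saddle point stands among the bond changes is the next question: the blind forecast that the transition state would be central holds: judged by how far the bond changes have come, the transition state is central. The forecast that C5-C9 would change before N6-H6 along the path holds: along the path C5-C9 changes before N6-H6.

What remains is the descent toward the two fragments, where the thing to look at is the position of H6 between N6 and C5 and the distance between C5 and C9. In the calculation, at 75% of the stretch of the path in which the bonds change the electronic energy at B3LYP-D3(BJ)/def2-SVP in the gas phase is 27.3 kcal/mol above the minimum at the reactant end of the path, with C5-H6 at 1.10 Å (bond order 0.82), N6-H6 at 1.72 Å (0.10), C5-C9 at 2.60 Å (0.04). As to the number of stages in which the whole change is made, the blind forecast that the path would run in one stage holds: the path runs in one stage.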